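Question: what happens, bond by bond and at what energy, in the step `CC(=O)[C:10]([C:1](C)=[O:6])=[C:2]=[O:4].[CH2:8]=[O:7]>>CC(=O)[C:10]1=[C:1](C)[O:6][CH2:8][O:7][C:2]1=[O:4]`?

In `CC(=O)[C:10](=[C:2]=[O:4])[C:1](C)=[O:6]` the carbon C10 carries two acetyl groups and is double-bonded to the ketene carbon C2, which carries O4. One of these acetyl groups holds C1, with its methyl group, and O6. In `[CH2:8]=[O:7]` the methylene carbon C8 is double-bonded to O7. Two bonds form, O6-C8 and C2-O7. The drawn molecule `CC(=O)[C:10]1=[C:1](C)[O:6][CH2:8][O:7][C:2]1=[O:4]` has a six-membered ring. In the drawing C1-C10 rises to a double bond, and O6-C1, C10-C2 and C8-O7 each drop to a single bond. The step drawn here, read from left to right, is a [4+2] cycloaddition of an alpha-oxoketene with a carbonyl compound to a 1,3-dioxin-4-one.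

The forecaster reasoned that C2 would be strongly electrophilic, flanked by O4 and by the acetyl-bearing C10. It pictured O7 as the natural nucleophile, adding to C2 the way a carbonyl oxygen adds to a ketene. C2-O7 should therefore change first. O6 should gain negative charge as C2 is attacked, and C8 should become electrophilic as O7 donates. The forecaster expected O6-C8 to lag behind that charge build-up. It expected a path in two recognisable stages. The forecaster judged that the transition state would be central, with the leading bond midway and the second bond still long. It reasoned that the reactivity of the ketene toward carbonyl groups would govern the barrier.

What follows is electronic energy at B3LYP-D3(BJ)/def2-SVP in the gas phase wherever nothing else is named, with each barrier counted from the complex of the two partners. Charges are IAO charges and bond orders are Wiberg bond orders in the IAO basis.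

The atoms to watch are O6, C8, C2 and O7. At 3% of the stretch of the path in which the bonds change the electronic energy at B3LYP-D3(BJ)/def2-SVP in the gas phase is 4.8 kcal/mol above the complex of the two partners, with O6-C8 at 2.36 Å (bond order 0.08), C2-O7 at 2.44 Å (0.06).

Where does the transition state lie? The transition state lies at 34% of the stretch of the path in which the bonds change. The blind forecast that the transition state would be central does not hold: judged by how far the bond changes have come at the transition state, 21% on average (under 40% early, over 60% late), the transition state is early; the per cent of the stretch says where it lies on the way, which is another measure.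

Do O6-C8 and C2-O7 change together or one after the other? At the transition state, O6-C8 and C2-O7 are about equally far along. The blind forecast that C2-O7 would change before O6-C8 along the path stays open: the calculation does not settle it.

How high is the climb? The calculation arrives at a barrier in electronic energy above the complex of the two partners at ωB97M-V/def2-TZVP//B3LYP-D3(BJ)/def2-SVP in the gas phase that comes to 11.0 kcal/mol. Beside it stands a barrier in electronic energy above the complex of the two partners at B3LYP-D3(BJ)/def2-SVP in the gas phase that comes to 7.4 kcal/mol. The blind forecast of 12.0 kcal/mol for the barrier in electronic energy above the complex of the two partners at B3LYP-D3(BJ)/def2-SVP in the gas phase was 4.6 kcal/mol too high. For the shape of the path, the blind forecast that the path would run in two stages does not hold: the path has a single stage.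

Then O6-C8 and C2-O7 are the bonds to read again. At 98% of the stretch of the path in which the bonds change the electronic energy at B3LYP-D3(BJ)/def2-SVP in the gas phase is 21.7 kcal/mol below the complex of the two partners, with O6-C8 at 1.44 Å (bond order 0.89), C2-O7 at 1.40 Å (0.92). The point at 98% of that stretch is not the path's end: its energy stands 7.1 kcal/mol above the minimum at the product end of the path. The step as drawn comes with a reaction energy of -28.8 kcal/mol in electronic energy between the minima at the two ends of the path at B3LYP-D3(BJ)/def2-SVP in the gas phase.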